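`Fc1ccccc1[C:8]#[N+:3][S-:4].CS[C:1]#[CH:5]`

Two bonds to make: C8-C1 and S4-C5 form, both between the two molecules and in the same step, as drawn in `Fc1ccccc1[C:8]#[N+:3][S-:4].CS[C:1]#[CH:5]>>CS[c:1]1[c:8](-c2ccccc2F)[n:3][s:4][cH:5]1`. Nothing breaks outright: C8-N3 and C1-C5 each start as triple bonds and end as bonds of the new ring.

One molecule, `Fc1ccccc1[C:8]#[N+:3][S-:4]`, is a three-atom chain: C8 is triple-bonded to N3, and N3 is bonded to S4. As drawn, N3 carries the formal plus charge and S4 the formal minus charge. S4 has no other bond. C8 has no hydrogen; its other substituent is a phenyl ring with a fluorine on the ring carbon next to the point of attachment, an ortho-fluorophenyl group.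

The other molecule, `CS[C:1]#[CH:5]`, has a carbon-carbon triple bond with two different ends. C1 carries a methylthio group, attached through that group's sulfur, and C5 carries a hydrogen.

The product is an isothiazole, a five-membered ring with sulfur and nitrogen as neighbours and no formal charges as drawn. In the labelled form, `CS[c:1]1[c:8](-c2ccccc2F)[n:3][s:4][cH:5]1`, the walk round the ring goes S4, N3, C8, C1, C5 and back to S4. The ring sulfur is S4, from the chain; the methylthio sulfur stays outside the ring. Each group stays on its atom. The ortho-fluorophenyl group is on C8, which now has N3 and C1 as ring neighbours. The methylthio group is on C1, between C8 and C5. The hydrogen is on C5, next to S4. The two substituents therefore end up on neighbouring ring carbons, and the fluorine stays where it was on the phenyl ring.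

This reaction's class has a card, which rests on 59 reactions of our own computing; each is, as drawn, a 1,3-dipolar cycloaddition of a nitrile sulfide to an alkyne, and has a path that joins its two ends; all of them are computed here along the path that bonds the substituted carbon of the alkyne to the carbon end of the dipole, and vary in the group on the nitrile sulfide's carbon and in the group on the triple bond. Energies are electronic energies at ωB97M-V/def2-TZVP//B3LYP-D3(BJ)/def2-SVP in the gas phase; a barrier counts from the separated molecules. The card's barriers have a median of 6.8 kcal/mol; eight of ten lie between 5.0 kcal/mol and 13.3 kcal/mol. As an estimate for a member left out, the median of the others has a mean absolute error of 3.2 kcal/mol; for 37% of the members it lies within two kcal/mol. The card's estimate for this reaction, made without it, comes to 6.8 kcal/mol. The calculation gives a barrier of 8.9 kcal/mol. Against the card's middle eight tenths this barrier lies inside the span. The estimate missed by 2.1 kcal/mol, too low; that is smaller than the card's mean error of 3.2 kcal/mol. At the saddle point, C8-C1: between 2.31 Å and 2.45 Å in eight of ten of the card's reactions, 2.40 Å by the card's estimate, 2.37 Å in the calculation; S4-C5: between 2.55 Å and 2.75 Å in eight of ten of the card's reactions, 2.65 Å by the card's estimate, 2.63 Å in the calculation. The saddle point is early, judged by how far the bond changes have come.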